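Question: for the reaction `C1(=O)CCC(CC1)([C:2]#[CH:3])c1cc(c(cc1)OC)OC1CCCC1.C1CC([N:9]=[N+:5]=[N-:7])CCC1>>C1CCC(Oc2c(ccc(C3(CCC(CC3)=O)[c:2]3[n:9]([n:5][n:7][cH:3]3)C3CCCCC3)c2)OC)C1`, which bonds are made, how far have the reacting bonds changed at the saddle point, and how large is the barrier?

C2, the inner carbon of the triple bond, is bonded to a ring carbon of the cyclohexanone. That ring carbon also bears the aryl group, which carries a methoxy and a cyclopentyloxy substituent. C3 is the terminal alkyne carbon and bears one hydrogen. In the azide, N9 bears the cyclohexyl group, N5 is the central nitrogen and N7 is the terminal nitrogen. In the reactants C2 and C3 are joined by a triple bond, and N9, N5 and N7 make up the azide chain. In the product C3-N7 and C2-N9 are new bonds, and C2, C3, N7, N5 and N9 make up the triazole ring.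

Read left to right, the step is a cycloaddition of an azide to a terminal alkyne that gives the 1,5-triazole.

The forecaster was shown the structures, the bonds that change, the method and what was asked, and no number. The forecaster reasoned that an alkyne with no electron-withdrawing group would lack a lowered acceptor orbital. It reasoned that the intrinsic barrier should be that of a simple alkyl azide with a simple alkyl alkyne, and that bending both partners would be the main cost. The forecaster argued that the groups on C2 and N9 would have to approach each other. It expected this approach to add to the barrier. The forecaster expected the terminal azide nitrogen to bond more readily because it would be less encumbered. It reasoned that C3-N7 should be the shorter distance at the saddle point. It expected C2-N9 to stay long since that pair should resist close approach. Energies and structures stem from a neural network potential named OrbMol v2. The potential imitates ωB97M-V/def2-TZVPD. A small network trained on related steps at the potential's target DFT level corrected both geometries and energies.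

How long are the two new bonds at the saddle point? The optimised structure has C3-N7 at 2.08 Å and C2-N9 at 2.17 Å in the transition structure. The guess of 2.00 Å for C3-N7 turned out 0.08 Å too short. The forecast of 2.30 Å for C2-N9 came out 0.13 Å too long.

How far have the reacting bonds changed in that structure? Wiberg bond orders and charges are from GFN2-xTB. The two new bonds carry a C3-N7 bond order of 0.31 at the saddle and a C2-N9 bond order of 0.25. The alkyne carbons show a C3-C2 bond order of 2.56. The azide chain shows an N9-N5 bond order of 1.48 and an N5-N7 bond order of 2.04.

The remaining question is the height of the barrier, and where the step comes out. Counting starts at the two partners' complex, with gas-phase electronic energy. The calculation yields a 27.7 kcal/mol barrier. The blind forecast of 27.0 kcal/mol for the barrier turned out 0.7 kcal/mol too low. On the product side stands a reaction energy that comes to -64.4 kcal/mol from start to end of the path. The start is one located arrangement of the partners, in one conformer, which need not be the lowest.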